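On the left of `O=S(=O)(c1ccccc1)[CH:6]=[N+:9]=[N-:3].N#CC[C:5]#[CH:8]>>N#CC[C:5]1=[CH:8][N:3]=[N:9][C@H:6]1S(=O)(=O)c1ccccc1`, the diazo carbon C6 carries a phenylsulfonyl group and one hydrogen, N9 links it to the terminal nitrogen N3, and the alkyne has hydrogen on C8 and a methylene with a cyano group on C5.

The step drawn here, read from left to right, is a 1,3-dipolar cycloaddition of a diazo compound to an alkyne.

C6-C5 and N3-C8 are the two new bonds. C6-N9 drops to a single bond. C5-C8 goes from triple to double as drawn. The product is a five-membered ring with the phenylsulfonyl group on its saturated carbon.

The forecaster reasoned that the phenylsulfonyl group would pull electron density out of C6 and weaken the dipole as a donor. It expected the cyano group to act only through induction across the methylene. The forecaster judged both partners somewhat electron-poor and expected a poorly matched pairing to push the barrier up. The forecaster reasoned that bonding C6 to the internal carbon C5 would add to the barrier. The forecaster expected the step to release energy on trading an alkyne pi bond and the weak pi system of the diazo group for two new sigma bonds. It reasoned that the new ring with its nitrogen-nitrogen double bond would keep that gain in check.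

What follows is electronic energy at ωB97M-V/def2-TZVP on geometries from B3LYP-D3(BJ)/def2-SVP in the gas phase wherever nothing else is named, with each barrier counted from the separated molecules. The calculation gives a barrier of 16.2 kcal/mol in electronic energy above the separated molecules at ωB97M-V/def2-TZVP//B3LYP-D3(BJ)/def2-SVP in the gas phase. The blind forecast of 23.0 kcal/mol for the barrier in electronic energy above the separated molecules at ωB97M-V/def2-TZVP//B3LYP-D3(BJ)/def2-SVP in the gas phase came out 6.8 kcal/mol too high.

The zero-point term yields a barrier of 17.3 kcal/mol in electronic energy with zero-point energy above the separated molecules at ωB97M-V/def2-TZVP//B3LYP-D3(BJ)/def2-SVP in the gas phase. Enthalpy comes next with a barrier of 16.7 kcal/mol in enthalpy above the separated molecules at ωB97M-V/def2-TZVP//B3LYP-D3(BJ)/def2-SVP in the gas phase. Passing to free energy leads to a barrier of 30.7 kcal/mol in free energy (harmonic, 1 atm) above the separated molecules at ωB97M-V/def2-TZVP//B3LYP-D3(BJ)/def2-SVP in the gas phase. The low modes treated after Grimme give a barrier of 31.4 kcal/mol in free energy (low modes after Grimme, 1 atm) above the separated molecules at ωB97M-V/def2-TZVP//B3LYP-D3(BJ)/def2-SVP in the gas phase.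

The standard state of a free energy for dissolved species is unit molar concentration of each species, in place of a fixed gas pressure. On that standard state the step shows a barrier of 28.8 kcal/mol in free energy (harmonic, 1 M) above the separated molecules at ωB97M-V/def2-TZVP//B3LYP-D3(BJ)/def2-SVP in the gas phase. The low-mode treatment there gives a barrier of 29.5 kcal/mol in free energy (low modes after Grimme, 1 M) above the separated molecules at ωB97M-V/def2-TZVP//B3LYP-D3(BJ)/def2-SVP in the gas phase.

Every number so far counts from the separated molecules. A second starting point gives the step a barrier of 20.7 kcal/mol in electronic energy above the complex of the two partners at ωB97M-V/def2-TZVP//B3LYP-D3(BJ)/def2-SVP in the gas phase. The same start in free energy gives a barrier of 23.1 kcal/mol in free energy (harmonic, 1 M) above the complex of the two partners at ωB97M-V/def2-TZVP//B3LYP-D3(BJ)/def2-SVP in the gas phase.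

The step leads to the ring. It has a reaction energy of -58.2 kcal/mol in electronic energy between the separate, relaxed molecules of the two sides at ωB97M-V/def2-TZVP//B3LYP-D3(BJ)/def2-SVP in the gas phase. The blind forecast of -45.0 kcal/mol for the reaction energy in electronic energy between the separate, relaxed molecules of the two sides at ωB97M-V/def2-TZVP//B3LYP-D3(BJ)/def2-SVP in the gas phase came out 13.2 kcal/mol too high. The path shows a reaction energy of -53.6 kcal/mol in electronic energy between the minima at the two ends of the path at ωB97M-V/def2-TZVP//B3LYP-D3(BJ)/def2-SVP in the gas phase. The step also carries a reaction energy of -52.9 kcal/mol in electronic energy between the minima at the two ends of the path at B3LYP-D3(BJ)/def2-SVP in the gas phase.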